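Bonds to make and break, straight off `C[B@@H-:1](c1ccccc1)[N+:9](C)=[CH2:7]>>C[B:1](c1ccccc1)[N:9](C)[CH3:7]`: H1-C7 forms and B1-H1 breaks. The step drawn here, read from left to right, is a hydride shift from boron to carbon in the Lewis adduct of a borane and an imine. The step starts from the Lewis adduct of the borane and the imine, and the B-N bond stays; the saddle point and the path are computed here for that adduct alone, in the gas phase. Reactant first, `[CH2:7]=[N+:9](C)[B@@H-:1](C)c1ccccc1`: B1 carries four groups, namely a methyl group, a phenyl ring, H1 and N9, and it has the formal minus charge. N9 has the formal plus charge and holds B1, a methyl group and C7, a methylene end joined to it by a double bond. Four different groups on B1 make that boron a stereocentre as drawn. Now the product, `C[B:1](c1ccccc1)[N:9](C)[CH3:7]`: a neutral molecule with no formal charges anywhere. B1 has three groups: the methyl group, the phenyl ring and N9. C7-N9 drops to a single bond. C7 bears three hydrogens, the former H1 among them, so it is a methyl group, and N9 holds two methyl groups plus B1. With three groups, B1 is no stereocentre in the drawing. One level serves throughout, B3LYP-D3(BJ)/def2-SVP, and the energies are electronic; every structure stays as optimised in the gas phase; a solvent model changes the energy alone; as its zero a barrier has the reactant at its lowest located minimum. This step's barrier is 29.6 kcal/mol in the gas phase and 32.0 kcal/mol in a conductor-like polarizable continuum model of acetonitrile; the shift with the change of medium is +2.4 kcal/mol. Taking the 108 counted steps of the class together, this change of medium moves the barrier by +2.7 kcal/mol in the median; +1.9 kcal/mol to +3.3 kcal/mol covers eight of ten steps; this step, itself counted, lies within that span. For a further step that belongs to this class, the barrier in the conductor-like model of acetonitrile is estimated as the one in the gas phase plus 2.7 kcal/mol, the margin being 0.8 kcal/mol (so far does the span reach from its median); such a margin leaves the continuum model's own error aside. For the step at hand, 29.6 kcal/mol plus 2.7 kcal/mol gives 32.3 kcal/mol; the calculation in the conductor-like model of acetonitrile gives 32.0 kcal/mol; the gap, 0.3 kcal/mol, lies inside the margin; the barrier in the gas phase, left as it is, lies 2.4 kcal/mol from the value computed in the conductor-like model of acetonitrile.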